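What does "the barrier" mean for the step `c1c(F)c2[n:9]cc3c(c2cc1)C(C1[C@H]2CC[C@@H](C=1C3=O)C2)=O.[CH3:5][Br:3]>>C1(=O)C2[C@@H]3CC[C@H](C=2C(c2c1c[n+:9]([CH3:5])c1c2cccc1F)=O)C3.[Br-:3]`, where one saddle point can be quoted as several different numbers, all correct?

N9-C5 has to form and C5-Br3 has to break. In the substrate N9 is a ring nitrogen with two carbon neighbours, and in the bromomethane C5 is bonded to Br3. In the product N9 has three carbon neighbours, one of them C5, and carries a formal positive charge, while Br3 stands alone as bromide. The step is a substitution of halide by a pyridine-type ring nitrogen.

How high is the saddle point of this step? What happens to that number when the kind of energy changes, and what happens when the zero of the count changes?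

For this answer, numbers mean gas-phase electronic energy, counted from the separate molecules, unless said otherwise. The energies and geometries rest on the neural network potential OrbMol v2. The calculation gives the step a 32.9 kcal/mol barrier, in electronic energy, above the separated molecules. The barrier belongs to a single initial conformer.

Now the kind of energy: what does a move away from the bare electronic energy do to this number? The barrier measured from the isolated molecules grows by 12.7 kcal/mol as free energy (Grimme's treatment of low modes, 298 K, 1 atm) takes the place of electronic energy. The treatment of low modes after Grimme places each vibration's entropy between that of a harmonic oscillator and that of a free rotor, and the softer the vibration, the closer to the rotor, while zero-point energy and enthalpy stay harmonic. That treatment gives the step a 45.6 kcal/mol barrier, in free energy, above the separate molecules.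

From where is the barrier counted? Two partners offer two zeros: the separate molecules, or the minimum that the two form with each other. Counting from the two partners' complex instead of the isolated molecules adds 2.9 kcal/mol to the electronic barrier. The same saddle point carries a 35.8 kcal/mol barrier, in electronic energy, above the partners' complex. Beside it stands a 38.8 kcal/mol barrier, in free energy, above the complex of the two partners. The potential was fitted to ωB97M-V with def2-TZVPD.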